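`CO[C:8]([O:1][CH2:4][C:3](COC(C)=O)=[CH2:5])=[CH2:6]`

C6-C5 forms, O1-C4 breaks, C8-O1 rises to a double bond, C4-C3 rises to a double bond, C6-C8 drops to a single bond and C3-C5 drops to a single bond. All of these changes lie along one open chain of six atoms, which runs C6, C8, O1, C4, C3, C5 and has a methylene carbon at each end. At the transition state these six atoms form a ring.

The reactant is `CO[C:8]([O:1][CH2:4][C:3](COC(C)=O)=[CH2:5])=[CH2:6]`. It is a single molecule with no ring, and it holds two carbon-carbon double bonds, each ending in a methylene group. C8 carries three substituents: the methylene carbon C6, a methoxy group and O1. O1 links C8 to the methylene carbon C4, and C4 is attached to C3. Besides C4 and the methylene carbon C5, C3 bears an acetoxymethyl group. The two substituted carbons of the chain are therefore its second and fifth atoms, C8 and C3. C6, C4 and C5 carry hydrogen and no other substituent.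

The product is `CO[C:8](=[O:1])[CH2:6][CH2:5][C:3](COC(C)=O)=[CH2:4]`, an open-chain isomer of the reactant. O1 is now the carbonyl oxygen of a methyl ester, and C8 is the ester carbon, still bearing the methoxy group. C6 and C5 are two adjacent methylene groups, and they form a two-carbon link between C8 and C3. C3 still bears the acetoxymethyl group, and C4 is now the terminal methylene carbon of the double bond at C3. The acetate ester within the acetoxymethyl group has no bond among those that change, and it appears in the product as drawn in the reactant.

As drawn, this reaction is a Claisen-type [3,3]-sigmatropic rearrangement of an allyl vinyl or allyl aryl ether, sulfide or amine; a card of that class is counted over 33 such reactions that we have computed ourselves, each with a path that joins its two ends; all of them are computed here along the path that passes through a boat-shaped saddle point, and start from a 2,5-disubstituted allyl vinyl ether. Energies are electronic energies at ωB97M-V/def2-TZVP//B3LYP-D3(BJ)/def2-SVP in the gas phase; a barrier counts from the minimum at the reactant end of the path. From 18.7 kcal/mol to 28.8 kcal/mol run the middle eight tenths of the card's barriers; the median of all is 26.2 kcal/mol. As an estimate for a member left out, the median of the others has a mean absolute error of 2.9 kcal/mol; for 55% of the members it lies within two kcal/mol. The card's estimate for this reaction, made without it, comes to 26.2 kcal/mol. Calculated, the barrier is 27.1 kcal/mol. That lies inside the span of the card's middle eight tenths. The estimate came out 0.9 kcal/mol too low, a miss smaller than the card's mean error of 2.9 kcal/mol. At the saddle point, C6-C5: between 2.25 Å and 2.55 Å in eight of ten of the card's reactions, 2.49 Å by the card's estimate, 2.48 Å in the calculation; O1-C4: between 1.69 Å and 1.90 Å in eight of ten of the card's reactions, 1.84 Å by the card's estimate, 1.83 Å in the calculation. By how far its bonds have changed, this is an early transition state.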